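What is actually drawn? `C/[CH:6]=[N+:3](/C)[O-:9].CC(=O)[C:2](C)=[CH2:1]>>CC(=O)[C@@:2]1(C)[C@H:6](C)[N:3](C)[O:9][CH2:1]1`. On the alkene, C2 carries a methyl group and an acetyl group, while C1 is a bare methylene end. On the other partner, C6 carries a methyl group and a hydrogen, and its neighbour N3 carries a methyl group and O9. Two bonds form, C6-C2 and O9-C1, and they close a ring of five atoms. The C6-N3 bond drops to a single bond, and so does C2-C1.

As drawn, from left to right, this step is a 1,3-dipolar cycloaddition of a nitrone to an alkene.

What can be said of the energy from the structures alone? The forecaster reasoned that the nitrone should be a fairly reactive partner and that the acetyl group should lower the acceptor orbital of the alkene. It expected the methyl groups and the new quaternary centre at C2 to work against that. For the energy of the whole step, the forecaster reasoned that two sigma bonds in place of two pi bonds should pay for the step, and that the weak nitrogen-oxygen bond in the ring should temper that gain.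

Any number needs a convention behind it. Unless something else is named, barriers are counted from the separated molecules and given in electronic energy, in the gas phase, at ωB97M-V/def2-TZVP//B3LYP-D3(BJ)/def2-SVP.

How high, then, is the saddle point? The calculation arrives at a barrier that comes to 12.7 kcal/mol in electronic energy above the separated molecules at ωB97M-V/def2-TZVP//B3LYP-D3(BJ)/def2-SVP in the gas phase. The blind forecast of 14.0 kcal/mol for the barrier in electronic energy above the separated molecules at ωB97M-V/def2-TZVP//B3LYP-D3(BJ)/def2-SVP in the gas phase was 1.3 kcal/mol too high, which counts as a hit.

Is bare electronic energy the right thing to quote? Zero-point energy is the vibrational energy that a molecule keeps even at absolute zero. With it included, the calculation has a barrier that comes to 14.8 kcal/mol in electronic energy with zero-point energy above the separated molecules at ωB97M-V/def2-TZVP//B3LYP-D3(BJ)/def2-SVP in the gas phase. Enthalpy comes next, with a barrier that comes to 13.8 kcal/mol in enthalpy above the separated molecules at ωB97M-V/def2-TZVP//B3LYP-D3(BJ)/def2-SVP in the gas phase. Free energy in its harmonic form stands at a barrier that comes to 28.7 kcal/mol in free energy (harmonic, 1 atm) above the separated molecules at ωB97M-V/def2-TZVP//B3LYP-D3(BJ)/def2-SVP in the gas phase. Free energy with low modes after Grimme stands at a barrier that comes to 28.8 kcal/mol in free energy (low modes after Grimme, 1 atm) above the separated molecules at ωB97M-V/def2-TZVP//B3LYP-D3(BJ)/def2-SVP in the gas phase. Moved to the other standard state, the two forms give a barrier that comes to 26.8 kcal/mol in free energy (harmonic, 1 M) above the separated molecules at ωB97M-V/def2-TZVP//B3LYP-D3(BJ)/def2-SVP in the gas phase and a barrier that comes to 26.9 kcal/mol in free energy (low modes after Grimme, 1 M) above the separated molecules at ωB97M-V/def2-TZVP//B3LYP-D3(BJ)/def2-SVP in the gas phase.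

Does the answer depend on the level of theory? With the saddle point and the minima on both sides kept as optimised at B3LYP-D3(BJ)/def2-SVP, the barrier in electronic energy above the separated molecules in the gas phase comes to 7.0 kcal/mol at B3LYP-D3(BJ)/def2-SVP, 17.0 kcal/mol at B3LYP/6-31G(d), 10.6 kcal/mol at M06-2X/6-311+G(d,p), 12.9 kcal/mol at ωB97X-D/6-311+G(d,p) and 12.7 kcal/mol at ωB97M-V/def2-TZVP. Taken one at a time, going from B3LYP-D3(BJ)/def2-SVP to B3LYP/6-31G(d)//B3LYP-D3(BJ)/def2-SVP, in electronic energy in the gas phase, raises the barrier, counted from the separated molecules, by 10.0 kcal/mol. Likewise, going from B3LYP-D3(BJ)/def2-SVP to M06-2X/6-311+G(d,p)//B3LYP-D3(BJ)/def2-SVP, in electronic energy in the gas phase, raises the barrier, counted from the separated molecules, by 3.6 kcal/mol. In the same way, going from B3LYP-D3(BJ)/def2-SVP to ωB97X-D/6-311+G(d,p)//B3LYP-D3(BJ)/def2-SVP, in electronic energy in the gas phase, raises the barrier, counted from the separated molecules, by 5.9 kcal/mol.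

What of a surrounding medium? The barrier, counted from the separated molecules, rises by 3.9 kcal/mol on the way from the gas phase into a conductor-like polarizable continuum model of acetonitrile, at B3LYP-D3(BJ)/def2-SVP, in electronic energy. With the other model of that solvent, the barrier, counted from the separated molecules, rises by 3.6 kcal/mol on the way from the gas phase into the SMD (solvation model based on density) continuum model of acetonitrile, at B3LYP-D3(BJ)/def2-SVP, in electronic energy. For the second solvent, the barrier, counted from the separated molecules, rises by 2.1 kcal/mol on the way from the gas phase into a conductor-like polarizable continuum model of toluene, at B3LYP-D3(BJ)/def2-SVP, in electronic energy. Its other model completes the set: the barrier, counted from the separated molecules, rises by 2.6 kcal/mol on the way from the gas phase into the SMD (solvation model based on density) continuum model of toluene, at B3LYP-D3(BJ)/def2-SVP, in electronic energy.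

Where does the step lead? The step delivers a -28.7 kcal/mol reaction energy in electronic energy between the separate, relaxed molecules of the two sides at ωB97M-V/def2-TZVP//B3LYP-D3(BJ)/def2-SVP in the gas phase. The blind forecast of -30.0 kcal/mol for the reaction energy in electronic energy between the separate, relaxed molecules of the two sides at ωB97M-V/def2-TZVP//B3LYP-D3(BJ)/def2-SVP in the gas phase was 1.3 kcal/mol too low, which counts as a hit. The path carries a -20.7 kcal/mol reaction energy in electronic energy between the minima at the two ends of the path at ωB97M-V/def2-TZVP//B3LYP-D3(BJ)/def2-SVP in the gas phase. Its ends also show a -13.7 kcal/mol reaction energy in electronic energy between the minima at the two ends of the path at B3LYP-D3(BJ)/def2-SVP in the gas phase.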